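`COC(=O)O[C:3]1=[CH:5][C@@H:2](C)[N:9]=[N:8][CH2:4]1>>COC(=O)O[C:3](/[CH:5]=[CH:2]\C)=[CH2:4].[N:9]#[N:8]`

`C[C@@H:2]1[CH:5]=[C:3](C(=O)C(F)(F)F)[CH2:4][N:8]=[N:9]1>>C/[CH:2]=[CH:5]\[C:3](C(=O)C(F)(F)F)=[CH2:4].[N:8]#[N:9]`

Read from left to right, both reactions drawn here are of one class: each is a retro-Diels-Alder loss of dinitrogen from a 3,6-dihydropyridazine to a diene.

A single group separates the two structures: on C3 the methoxycarbonyloxy member bears a methoxycarbonyloxy group, joined through an oxygen atom, and the trifluoroacetyl member bears a trifluoroacetyl group, joined through its carbonyl carbon. Each reactant is a six-membered ring holding a nitrogen-nitrogen double bond and a carbon-carbon double bond. The rest of the drawing is common to both members, and so are the labels. C3 is doubly bonded to C5; C5 is joined to C2, a stereocentre that bears a methyl group; C2 is bonded to N9, N9 doubly to N8, N8 to the methylene carbon C4, and C4 back to C3. In both reactions C2-N9 and C4-N8 break. C2-C5 rises to a double bond, C3-C4 rises to a double bond, C5-C3 drops to a single bond, and N8-N9 rises to a triple bond. The varied group sits on a ring carbon that keeps its three neighbours, directly bonded to C4, one of the two carbons that lose a bond to nitrogen; C5 stands between that ring carbon and C2, the other. The products are dinitrogen, from N8 and N9, and a diene with the carbon chain C4, C3, C5, C2, which carries the varied group on C3 and the methyl group on C2.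

All barriers here are electronic energies in the gas phase; which barrier is the lower is said only for gaps over 1.0 kcal/mol; both members' barriers are counted from the reactant at its lowest located minimum; the geometries come from B3LYP-D3(BJ)/def2-SVP for both levels.

The methoxycarbonyloxy member comes to a barrier of 13.3 kcal/mol at B3LYP-D3(BJ)/def2-SVP, the trifluoroacetyl member to one of 12.0 kcal/mol; the trifluoroacetyl member's is the lower by 1.3 kcal/mol.

The methoxycarbonyloxy member's barrier stands at 17.1 kcal/mol and the trifluoroacetyl member's at 16.2 kcal/mol at ωB97M-V/def2-TZVP; the gap, 0.9 kcal/mol, is too close to call.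

The change from B3LYP-D3(BJ)/def2-SVP to ωB97M-V/def2-TZVP moves the methoxycarbonyloxy member's barrier by +3.8 kcal/mol and the trifluoroacetyl member's by +4.2 kcal/mol; with its sign, as the trifluoroacetyl member's barrier less the methoxycarbonyloxy member's, the gap reads -1.3 kcal/mol and then -0.9 kcal/mol: a move of 0.4 kcal/mol.

Across 315 counted pairs of 253 reactions in this class, the sizes of the moves have these medians: 3.4 kcal/mol for a barrier, 0.4 kcal/mol for a gap; for eight of ten gaps the move is 0.8 kcal/mol or less; where the gap is called at B3LYP-D3(BJ)/def2-SVP, in 144 pairs, the order holds at ωB97M-V/def2-TZVP in 120, turns in none and is too close to call in 24; this pair is one of those counted.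

As for a further pair of this class, the gap at ωB97M-V/def2-TZVP is estimated as the gap at B3LYP-D3(BJ)/def2-SVP, plus or minus 0.8 kcal/mol in eight cases of ten; a single barrier is another matter: its median move, 3.4 kcal/mol, is at least twice the gap's, 0.4 kcal/mol; how true either level is lies outside these numbers.

The gap of this pair moves by 0.4 kcal/mol, which lies within the 0.8 kcal/mol that covers eight cases of ten; the pair's order, called at B3LYP-D3(BJ)/def2-SVP, comes too close to call at ωB97M-V/def2-TZVP.

How often such an estimate holds was counted on some computed cases of the class; for further cases it may hold less often.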